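Which groups sit on the reacting atoms of `C1CC[CH:5]=[N+:1]([O-:4])C1.C[N:7]=[CH2:3]>>C[N:7]1[C@H:5]2CCCC[N:1]2[O:4][CH2:3]1`? The step drawn here, read from left to right, is a 1,3-dipolar cycloaddition of a nitrone to an imine.

The nitrone `[O-:4][N+:1]1=[CH:5]CCCC1` is a six-membered ring. Its C5 carries one hydrogen and a ring methylene, and a double bond joins it to N1. N1 carries the formal positive charge, a second ring methylene and O4, and O4 carries the formal negative charge. The imine `[CH2:3]=[N:7]C` has a methyl group on N7, and its C3 is a methylene end, joined to N7 by a double bond.

Which bonds change? Two bonds form: C5-N7 between the ring carbon and the imine nitrogen, and O4-C3 between the nitrone oxygen and the methylene end. C5-N1 drops to a single bond, and N7-C3 drops to a single bond.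

What does the product look like? In `C[N:7]1[CH2:3][O:4][N:1]2CCCC[C@H:5]12`, a new five-membered ring runs through N7, C5, N1, O4 and C3, and it shares C5-N1 with the six-membered ring. The product carries no formal charges. C5 is a stereocentre, drawn with one configuration.

Every structure stays as optimised in the gas phase; a solvent model changes the energy alone; one level serves throughout, B3LYP-D3(BJ)/def2-SVP, and the energies are electronic; as its zero a barrier has the separated molecules. In the gas phase this step's barrier is 4.9 kcal/mol; in a conductor-like polarizable continuum model of acetonitrile it is 8.9 kcal/mol; the shift with the change of medium is +4.0 kcal/mol. Among the steps counted for the class, 63 in all, this change of medium moves the barrier by +3.7 kcal/mol in the median; +2.4 kcal/mol to +4.8 kcal/mol covers eight of ten steps; this step, itself counted, lies within that span. When a further step of the class is taken up, the estimate of the barrier in the conductor-like model of acetonitrile is the value in the gas phase plus 3.7 kcal/mol; the margin on that is 1.3 kcal/mol, the span's greatest distance from the median; no error of a continuum model is in that margin, only the spread of the shift. On the present step 4.9 kcal/mol plus 3.7 kcal/mol comes out at 8.6 kcal/mol, beside 8.9 kcal/mol computed in the conductor-like model of acetonitrile, and that leaves 0.3 kcal/mol, inside the margin; had nothing been added, 4.0 kcal/mol would lie between the two.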